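In the ketone `C[Si](C)(C)[C:9]1=[C:5](C)[CH2:2][C:1](=[O:3])[CH2:6]1` a trimethylsilyl group sits on C9 and a methyl group on C5, and these two carbons are joined by the double bond of the ring. The drawn products are the diene `C[Si](C)(C)[C:9]([C:5](C)=[CH2:2])=[CH2:6]` and carbon monoxide, `[C-:1]#[O+:3]`. As drawn, from left to right, this step is a cheletropic loss of carbon monoxide from a cyclic ketone to a diene.

The ketone is a five-membered ring. Going round it from the carbonyl carbon C1, one meets the methylene carbon C6, then C9 with its silyl group, then C5 with its methyl group, then the methylene carbon C2, the neighbour of C1 on the other side. The carbonyl carbon thus has a methylene group on each side, and it carries nothing beyond those two ring carbons and O3. Neither substituent stands directly on C1. The silyl-bearing carbon C9 is bonded to C6, and the methyl-bearing carbon C5 is bonded to C2, so the two sides of the ketone differ as drawn.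

Two bonds break in this step. C6-C1 breaks and C2-C1 breaks, and that takes C1 and O3 out of the ring as one unit. From one molecule come two. The unit leaves as carbon monoxide, drawn with a negative formal charge on C1 and a positive one on O3. The link C1-O3 is a double bond in the ketone and is drawn as a triple bond in the product.

What stays behind is the chain of four carbons C6, C9, C5 and C2. C6-C9 rises to a double bond. C5-C2 rises to a double bond. C9-C5 drops to a single bond. No new bond joins atoms that were apart in the ketone: the remaining changes are changes of order between atoms already bonded. C6 and C2 become the two methylene ends of the diene, and each keeps its two hydrogens. The silyl group stays on C9 and the methyl group stays on C5, and these are now the two inner carbons of the diene. No bond to silicon, to the methyl carbon or to hydrogen changes.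

The step therefore has two breaking bonds at one carbon, C1, and the question for the path is how far these two have come at the saddle point.

At B3LYP-D3(BJ)/def2-SVP in the gas phase: electronic energies, counted from the minimum at the reactant end of the path; a bond's progress is the share made of its change in Wiberg bond order between the path's two ends. 55.6 kcal/mol is the barrier, +30.0 kcal/mol the reaction energy. The saddle point in numbers: C6-C1 2.08 Å (bond order 0.43) and C2-C1 2.16 Å (bond order 0.38). On the mean the two breaking bonds have come 58% of their way at the saddle point; the 333 steps of its class computed alike show a median of 58%, eight of ten between 56% and 60%: this step lies inside that span. These steps split at their median reaction energy, +28.4 kcal/mol: the less uphill half has its saddle points at a median of 57%, the other half at 58%: within a point of each other: in this class the two halves do not part; this step is of the more uphill half. Three classes computed alike, in the order of their median reaction energies, each with that median and with the median of how far the bonds have come at its saddle points: 222 steps of the kind a diimide reduction of an alkene: -71.4 kcal/mol, 21%; 174 steps of the kind a 6 pi electrocyclic ring closure: -22.7 kcal/mol, 40%; this step's own class, 333 steps: +28.4 kcal/mol, 58%. In this step's class the bonds have come within 2 points of the class's median in eight of ten or more of the steps: so much to allow for on a next step of the class.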